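Read off the drawing `CC[C:4](=[O:2])/[CH:1]=[C:7](/C)[O:3][C:8](C)=O>>CC/[C:4]([O:2][C:8](C)=O)=[CH:1]/[C:7](C)=[O:3]`, an ethyl group sits on the carbonyl carbon C4, a methyl group sits on C7, and C1 between them bears one hydrogen. As drawn, from left to right, this step is a 1,5-shift of an acyl group between the two oxygens of an enol ester of a 1,3-dicarbonyl compound. In the reactant, C4 carries O2 as a ketone oxygen. C7 stands at the other end of the C1-C7 double bond and carries O3 as a single-bonded oxygen. O3 in turn joins C7 to C8, the carbonyl carbon of an acetyl group, whose methyl group and doubly bonded oxygen carry no label and stay as they are through the step. The five atoms O2, C4, C1, C7 and O3 make up an open chain with an oxygen at each end, and C8 is attached to the O3 end of that chain. Between the two drawings, O2-C8 forms and O3-C8 breaks, and the acetyl group passes from O3 to O2. These are the two bonds that appear or vanish in the drawing. The other changes along the chain are changes of bond order. C4-C1 rises to a double bond and O2-C4 drops to a single bond. C1-C7 drops to a single bond and C7-O3 rises to a double bond. C1 keeps its one hydrogen, and the ethyl and methyl groups stay on their carbons. The drawings fix these end points and leave the timing of the changes open. The product is again an enol ester, with the acetyl group now on O2 at the ethyl-bearing carbon, and with O3 now the ketone oxygen at the methyl-bearing carbon. The geometries come from B3LYP-D3(BJ)/def2-SVP; the barriers, electronic energies in the gas phase, count from the reactant at its lowest located minimum. At B3LYP-D3(BJ)/def2-SVP this step's barrier is 13.0 kcal/mol, at B3LYP-D3(BJ)/def2-TZVP 12.6 kcal/mol: a move by -0.4 kcal/mol. Its class, 160 steps computed alike, has a median of -0.1 kcal/mol for that change, with eight of ten from -0.5 kcal/mol to +0.7 kcal/mol: this step lies inside that span. The class's median move, -0.1 kcal/mol, is small: what counts on a next step of this class computed alike is the allowance: the barrier at B3LYP-D3(BJ)/def2-SVP with the median added came within 0.8 kcal/mol of the barrier at B3LYP-D3(BJ)/def2-TZVP in eight of ten or more of these steps. Tried on this step: 12.9 kcal/mol expected, 12.6 kcal/mol found at B3LYP-D3(BJ)/def2-TZVP: off by 0.3 kcal/mol, inside the allowance.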